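The ethyl member, `CC[N:4]=[N+:3]=[N-:9].COC(=O)OC[C:1]#[CH:8]>>CC[n:4]1[n:3][n:9][c:1](COC(=O)OC)[cH:8]1`, and the methoxymethyl member, `COC[N:4]=[N+:3]=[N-:9].COC(=O)OC[C:1]#[CH:8]>>COC[n:4]1[n:3][n:9][c:1](COC(=O)OC)[cH:8]1`, stand side by side. One class holds both reactions shown: taken from left to right as drawn, either one is a 1,3-dipolar cycloaddition of an azide to an alkyne.

Both left-hand sides hold the same alkyne, `COC(=O)OC[C:1]#[CH:8]`, whose triple bond joins C1 and C8, with C8 bearing hydrogen and C1 the methylene group of a methyl carbonate. Beside it stands an azide, in either member a chain of three nitrogen atoms, N4, N3 and N9, with the substituent on N4, a positive formal charge on N3 and a negative one on N9. The right-hand side of each member is a single molecule with a five-membered ring, running N4, N3, N9, C1, C8 and back to N4. Two bonds stand there that the left-hand side does not have: N4-C8 and N9-C1. No pair of atoms bonded on the left-hand side is parted. The triple bond of the alkyne is gone, as are the formal charges on N3 and N9, and C8-C1 and N3-N9 are ring bonds on the right-hand side. The one group changed is the substituent on N4: ethyl in the ethyl member, methoxymethyl in the methoxymethyl member. It sits on N4 on each side, at the end of the azide chain on the left and on a ring nitrogen on the right, and N4 is itself an atom that takes a new bond, N4-C8.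

Reaction energies are ranked with their signs, the more negative being the lower, and not ranked at 1.0 kcal/mol or less apart; what is compared throughout is the reaction energy at B3LYP-D3(BJ)/def2-SVP in the gas phase; the four numbers rest on the structures optimised at B3LYP-D3(BJ)/def2-SVP, on which the harmonic frequencies are computed at the same level; right-hand side less left-hand side, taken between the separate, relaxed molecules of the two sides: that is either member's reaction energy; the conditions behind a free energy are an ideal gas at 1 atm for each molecule, and 298.15 K; a product that is one molecule has less free motion than the two reactants had, and only the free energy counts that loss of entropy. For the reaction energy in electronic energy the calculation returns -79.8 kcal/mol for the ethyl member and -79.0 kcal/mol for the methoxymethyl member: too close to call, the difference being 0.8 kcal/mol. In free energy the reaction energy of the ethyl member is -61.4 kcal/mol and that of the methoxymethyl member -60.3 kcal/mol; the difference comes to 1.1 kcal/mol, and the lower value belongs to the ethyl member. Run the methoxymethyl member's reaction forwards and the ethyl member's backwards, on paper: the energy of that exchange is the methoxymethyl member's reaction energy less the ethyl member's. On going from electronic energy to free energy the reaction energy of the ethyl member shifts by +18.4 kcal/mol, the one of the methoxymethyl member by +18.7 kcal/mol; with its sign, the difference is +0.8 kcal/mol before and +1.1 kcal/mol after the change, 0.3 kcal/mol apart. Within the class (420 counted pairs from 327 reactions), 0.4 kcal/mol is the median size of a difference's change, 18.2 kcal/mol that of a reaction energy's shift; in eight pairs out of ten the change is 0.8 kcal/mol or less; a lower member can be named in electronic energy in 264 pairs: in free energy the same member is lower in 225, the other in none, and the call is too close in 39; the pairs counted for the class include this pair. On a further pair from this class, the difference in free energy can be put equal to the one in electronic energy, a rule that is off by 0.8 kcal/mol or less eight times out of ten; the lower member stays the lower in 225 of 264 pairs that can be ranked; single reaction energies are shifted at least twice as much, 18.2 kcal/mol against 0.4 kcal/mol in the median; what is measured is the change of the kind of energy, not the error of the harmonic treatment. The rule, applied to this pair, misses by 0.3 kcal/mol, within the 0.8 kcal/mol allowed; in electronic energy no lower member can be named, while in free energy the ethyl member lies lower.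

How often such an estimate holds was counted on some computed cases of the class; for further cases it may hold less often.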